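How close can someone get to the barrier and the bond lengths of this step from the drawn structures alone?

Let us begin with what the forecaster could see, and what not. It had the structures and the bonds that change, along with the level, the medium and the question asked. It had no number from the calculation.

Here is the reaction as drawn: `c12cc(-n3cncc3C)cc(C)c2n[c:1](cc1)[O-:4].[CH3:3][Cl:8]>>c12c(C)cc(cc1cc[c:1](n2)[O:4][CH3:3])-n1cncc1C.[Cl-:8]`. In the reactants, O4 bears the negative charge and is bonded to the ring carbon C1, while C3 is a methyl carbon bonded to Cl8. As drawn, O4-C3 forms and C3-Cl8 breaks, and Cl8 leaves as chloride.

The step is a displacement of halide from an alkyl halide by an aryloxide.

The forecaster reasoned that the charge of the anion was spread from O4 through C1 into the ring system. The forecaster argued that charge would have to be pulled back onto O4 as the new bond formed. That should raise the barrier above that of a localised anion. A tighter transition state should also lose soft modes, and the forecaster expected that to add a further slice to the free energy barrier.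

The lengths came from a second line of thought. The forecaster reasoned that a strong new carbon-oxygen bond and a good leaving group would make the step exothermic. The forecaster pictured a fairly balanced transition state. There C3-Cl8 should be stretched beyond its length in the reactant, and O4-C3 should stay longer than in the product.

Now for the calculation.

The geometries and energies were produced by OrbMol v2, a neural network potential.

One convention comes before any energy: barriers start from the two partners' complex, in gas-phase free energy (low modes after Grimme, 298 K, 1 atm), save where noted.

For this step the computation returns a barrier of 18.3 kcal/mol. The blind guess of 18.0 kcal/mol for the barrier proved 0.3 kcal/mol too low. The path was followed from one initial conformer.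

Let us look at the transition state itself. The charges and the Wiberg bond orders were computed with GFN2-xTB. The two bonds named in the drawing show an O4-C3 bond order of 0.38 in the transition state and a C3-Cl8 bond order of 0.50. The bond from O4 to the ring carbon has a C1-O4 bond order of 1.38. The atoms O4, C3 and Cl8 make an angle O4-C3-Cl8 of 177° at the saddle point. The substrate has given up charge at the saddle point, and the chloromethane has taken up charge at the transition state.

That leaves the lengths. The computed structures have an O4-C3 separation of 1.46 Å at the path's end and O4-C3 at 1.99 Å at the saddle. The guess of 1.97 Å for O4-C3 lay 0.02 Å too short. For the bond to chlorine, the optimised structures have C3-Cl8 of length 1.81 Å in the path's first minimum and C3-Cl8 at 2.27 Å at the saddle. The guess of 2.13 Å for C3-Cl8 turned out 0.14 Å too short. The potential stands in for ωB97M-V/def2-TZVPD.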